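Notes to self, one saddle point at several levels. Two bonds have to be made in `C/[N+:6]([O-:9])=[CH:7]/c1ccccc1F.C[C:2]#[C:3]CC#N>>C[N:6]1[O:9][C:3](CC#N)=[C:2](C)[C@@H:7]1c1ccccc1F`: C7-C2 and O9-C3. C7-N6 drops to a single bond, and C2-C3 is drawn triple on the left and double on the right. As drawn, from left to right, this step is a 1,3-dipolar cycloaddition of a nitrone to an alkyne.

Reading the left side: N6 carries a methyl group and O9 and is double-bonded to C7, which bears the fluorophenyl ring. N6 has the formal plus charge and O9 the formal minus. In the other partner, C2 carries a methyl group and C3 a cyanomethyl group. On the right, N6, O9, C3, C2 and C7 make up a ring of five atoms, and the formal charges are gone.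

At the saddle point the reacting atoms form a ring of five atoms. The saddle point and the minima on both sides were optimised at B3LYP-D3(BJ)/def2-SVP, in the gas phase. Every other level here is a single point on those structures.

Things to pin down: how high is the barrier at the geometry's own level, and what is the reaction energy there? What do the other two levels give for each? How large is each shift in the barrier?

Convention for these notes: what follows is electronic energy at B3LYP-D3(BJ)/def2-SVP in the gas phase, with each barrier counted from the separated molecules, wherever nothing else is named.

Start at the geometry's own level, where the step has a barrier that comes to 9.8 kcal/mol in electronic energy above the separated molecules at B3LYP-D3(BJ)/def2-SVP in the gas phase. Across the whole step the calculation has a -44.5 kcal/mol reaction energy in electronic energy between the separate, relaxed molecules of the two sides at B3LYP-D3(BJ)/def2-SVP in the gas phase.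

Next comes B3LYP/def2-SVP, a single point on those structures. Here the step has a barrier that comes to 20.3 kcal/mol in electronic energy above the separated molecules at B3LYP/def2-SVP//B3LYP-D3(BJ)/def2-SVP in the gas phase. From B3LYP-D3(BJ)/def2-SVP to B3LYP/def2-SVP//B3LYP-D3(BJ)/def2-SVP the barrier, counted from the separated molecules, rises by 10.5 kcal/mol; both barriers are in electronic energy in the gas phase. For the whole step, the same single point gives a -35.2 kcal/mol reaction energy in electronic energy between the separate, relaxed molecules of the two sides at B3LYP/def2-SVP//B3LYP-D3(BJ)/def2-SVP in the gas phase.

Then PBE0-D3(BJ)/def2-SVP, again a single point on those structures. There the step has a barrier that comes to 8.9 kcal/mol in electronic energy above the separated molecules at PBE0-D3(BJ)/def2-SVP//B3LYP-D3(BJ)/def2-SVP in the gas phase. From B3LYP-D3(BJ)/def2-SVP to PBE0-D3(BJ)/def2-SVP//B3LYP-D3(BJ)/def2-SVP the barrier, counted from the separated molecules, moves by 0.9 kcal/mol: the two values count as about the same; both barriers are in electronic energy in the gas phase. For the whole step, this last single point gives a -51.6 kcal/mol reaction energy in electronic energy between the separate, relaxed molecules of the two sides at PBE0-D3(BJ)/def2-SVP//B3LYP-D3(BJ)/def2-SVP in the gas phase.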